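Read the groups off the labelled atoms of the drawing: `COC(=O)c1cccc(-[n:9]2[n:3][c:1](C)[o:8][c:4]2=O)c1>>COC(=O)c1cccc([N-:9][N+:3]#[C:1]C)c1.O=[C:4]=[O:8]`. As drawn, from left to right, this step is a loss of carbon dioxide from a 1,3,4-oxadiazol-2(3H)-one to a nitrile imine.

The left side is one molecule, a five-membered ring with a benzene ring attached through one of its nitrogens. That nitrogen is N9, the aryl-bearing end of the bond to C4. A methyl group stands on C1, and C4 carries a carbonyl oxygen outside the ring. The benzene ring also bears a methyl ester, and one ring carbon lies between the carbon holding the ester and the carbon holding N9.

The two bonds that break are C1-O8 and N9-C4. Every bond on the right joins atoms that are already joined on the left, and the drawing has no bond between two atoms that were apart.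

The right side is two molecules. Of the old ring atoms, C4 and O8 belong to carbon dioxide, whose second oxygen is the carbonyl oxygen of C4. C4-O8, a single bond in the ring, rises to a double bond. C1, N3 and N9 belong to the nitrile imine, an open chain with the methyl group at its C1 end and the aryl group at its N9 end. C1-N3, a double bond as the ring is drawn, is a triple bond in this product. N3 carries a formal positive charge and N9 a formal negative charge, while the left side is drawn with no formal charges.

The level is B3LYP-D3(BJ)/def2-SVP in the gas phase, for geometries and harmonic frequencies too; a reaction energy here is the product side's energy less the reactant side's, taken between the separate, relaxed molecules of the two sides; throughout this class one molecule becomes two; 298.15 K, every species an ideal gas at 1 atm. This step's reaction energy: 43.8 kcal/mol in electronic energy, 27.4 kcal/mol in free energy; the correction is -16.4 kcal/mol. The entropy term alone comes to -13.7 kcal/mol: two molecules move and turn freely where one did, and what was vibration is now free motion; the remaining -2.7 kcal/mol of the correction comes from zero-point energy and thermal enthalpy. Leaving the class aside and counting all 8,144 computed steps in which one molecule becomes two, none larger than 24 non-hydrogen atoms, the corrections centre on a median of -15.1 kcal/mol, with four in five between -17.1 kcal/mol and -13.3 kcal/mol; for a similar step of a class not counted here: take 15.1 kcal/mol off its electronic reaction energy; margin 2.0 kcal/mol. The margin is too narrow for some kinds of splitting, though, which take off about 18 kcal/mol. In this class by itself 111 steps are counted: a median correction of -16.4 kcal/mol, with four in five from -16.9 kcal/mol to -15.7 kcal/mol; this step's own correction lies inside that range. With the class known, take 16.4 kcal/mol off a further step's electronic reaction energy to get the one in free energy, with a margin of 0.7 kcal/mol (how far that range reaches from its median); the margins told here describe the correction's spread, not the reaction energy's accuracy. For this step the coarser estimate is 28.7 kcal/mol, the computed value 27.4 kcal/mol: 1.3 kcal/mol away, inside the coarser rule's margin of 2.0 kcal/mol. The class's rule on this step: 43.8 kcal/mol less 16.4 kcal/mol gives 27.4 kcal/mol, which is the computed value to the tenth; on this step the class's rule is the closer of the two.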